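`COC(OC)C(=O)[N:6]=[S@:5](C)[CH2:3][C:7](Cl)=[CH2:8]`

C8-N6 is the bond to be made and C3-S5 the bond to be broken in `COC(OC)C(=O)[N:6]=[S@:5](C)[CH2:3][C:7](Cl)=[CH2:8]>>COC(OC)C(=O)[N:6]([CH2:8][C:7](Cl)=[CH2:3])[S:5]C`. As drawn, from left to right, this step is a [2,3] rearrangement of an allyl sulfilimine to an N-allyl sulfenamide. The reactant is drawn with a sulfur-nitrogen double bond between S5 and N6. S5 carries a methyl group and the methylene carbon C3, and it is a stereocentre as drawn. N6 carries an acyl group whose carbonyl carbon is bonded to a carbon bearing two methoxy groups. C3 is joined to C7, which bears a chlorine atom and a double bond to the terminal methylene carbon C8. The reacting atoms therefore form the open chain N6, S5, C3, C7, C8, and its two ends are the atoms to be joined. In the product, C8 is a methylene carbon bonded to N6, C7-C3 rises to a double bond, and C8-C7 drops to a single bond. N6 bears C8, the acyl group and a sulfur atom, and that sulfur, now singly bonded to N6, bears the methyl group. Geometries from B3LYP-D3(BJ)/def2-SVP; on them electronic energies in the gas phase, barriers from the reactant at its lowest located minimum. -1.9 kcal/mol: by so much this step's barrier moves from B3LYP/def2-SVP, 10.0 kcal/mol, to B3LYP-D3(BJ)/def2-SVP, 8.1 kcal/mol. In its class the 70 steps computed alike have a median move of -2.0 kcal/mol; the middle eight tenths reach from -3.3 kcal/mol to -0.8 kcal/mol: this step lies inside that span. Take the barrier at B3LYP/def2-SVP of a next step computed alike and add the median of its class; the barrier at B3LYP-D3(BJ)/def2-SVP should lie within 1.3 kcal/mol of that: in eight of ten cases or more a counted step stayed within the allowance. By themselves this step's two barriers differ by 1.9 kcal/mol; the sum with the median, 8.0 kcal/mol, is 0.1 kcal/mol off, within the allowance. The 70 steps counted do not include this step.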